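The ring of atoms in which the bonds change has five members at the saddle point of `CC(=O)[C:8]#[N+:2][O-:7].C[C:6]#[C:4]C#N>>CC(=O)[c:8]1[n:2][o:7][c:4](C#N)[c:6]1C`. Three of the five come from the nitrile oxide `CC(=O)[C:8]#[N+:2][O-:7]`: C8, N2 and O7. In that molecule C8 is triple-bonded to N2, N2 carries a formal positive charge, and O7, singly bonded to N2, carries a formal negative charge. C8 also bears an acetyl group. The other two ring atoms come from the alkyne `C[C:6]#[C:4]C#N`: C6 and C4, joined by a triple bond. C6 bears a methyl group and C4 bears a cyano group, so the two ends of the triple bond carry different substituents, and two ways of joining the molecules can be drawn. The product `CC(=O)[c:8]1[n:2][o:7][c:4](C#N)[c:6]1C` shows which one is meant here: C8 is bonded to C6, and O7 is bonded to C4. Two bonds form, C8-C6 and O7-C4. The ring of the product, an isoxazole, runs from C8 through N2, O7, C4 and C6 and back to C8. The acetyl group stands on C8, which is bonded to N2; the cyano group stands on C4, which is bonded to O7; and the methyl group stands on C6, which is bonded to both C4 and C8. C8-N2, a triple bond in the reactant, drops to a double bond in the product, and C6-C4 drops to a double bond as well. The formal charges on N2 and O7 are gone in the product. Every atom of the two reactants is found in the product, and no hydrogen changes its place. The acetyl carbonyl group and the cyano group stand outside the ring and keep the bonds they are drawn with. What remains is the height of the barrier on the way to this product.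

Each number in a solvent rests on single points at the gas-phase geometries, in electronic energy at B3LYP-D3(BJ)/def2-SVP, and is set against the gas phase; the barrier is counted from the complex of the two partners; up to 0.5 kcal/mol counts as about the same. The calculation finds a barrier of 17.8 kcal/mol in the gas phase. In acetonitrile the conductor-like model lowers the barrier by 0.9 kcal/mol and SMD lowers it by 0.6 kcal/mol. In toluene the conductor-like model lowers the barrier by 0.4 kcal/mol and SMD raises it by 0.1 kcal/mol: both count as about the same as in the gas phase. Between the two solvents in the conductor-like model the barrier differs by 0.5 kcal/mol, which counts as about the same. By charge is meant the IAO charge. The labelled atoms are C8, N2 and O7 of the nitrile oxide and C6 and C4 of the alkyne; at them C8-C6 and O7-C4 form, while C8-N2 and C6-C4 drop to double bonds. Signs aside, the labelled atoms bear 0.30 e less charge at the transition state than at the reactant end of the path. Of every 100 of the 7,221 steps computed alike whose labelled atoms bear over 0.10 e less charge, signs aside, at the transition state, acetonitrile in the conductor-like model lowers the barrier in 31, leaves it about the same in 37 and raises it in 32: this step is one of the 31 with the lower barrier; in SMD acetonitrile lowers this step's barrier.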